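What does one group, set a methylene away from the ring carbon, do to the loss of nitrogen? I start with the isobutyl member: `CC(C)CC[C@:9]1([Cl:8])[N:4]=[N:7]1>>CC(C)CC[C:9][Cl:8].[N:4]#[N:7]`. Beside it stands the trifluoromethoxy member: `FC(F)(F)OC[C@@:9]1([Cl:8])[N:4]=[N:7]1>>FC(F)(F)OC[C:9][Cl:8].[N:4]#[N:7]`.

I read the structures. Each reactant is a three-membered ring. C9 is the ring's carbon. N4 and N7 are its nitrogens, joined by a double bond. C9 also carries the chlorine Cl8 and a methylene. C9-N4 and C9-N7 break, and the two nitrogens leave as a molecule of their own. Two bonds break, both at C9.

Now the change. The varied group stands on that methylene, the isobutyl group in one member and the trifluoromethoxy group in the other. It sits on no atom that loses a bond. One methylene separates it from C9.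

That leaves me three questions. How high is each barrier? What do C9-N4 and C9-N7 look like at each transition state? Where does each step end?

I fix my terms: the level is ωB97M-V/def2-TZVP//B3LYP-D3(BJ)/def2-SVP in the gas phase and the energies are given in electronic energy, unless something else is named; a barrier is counted from the reactant at its lowest located minimum. The barrier comes straight away: from the trifluoromethoxy member to the isobutyl member the barrier in electronic energy above the reactant at its lowest located minimum at ωB97M-V/def2-TZVP//B3LYP-D3(BJ)/def2-SVP in the gas phase goes up by 4.2 kcal/mol, from 31.4 kcal/mol to 35.6 kcal/mol.

On to the saddle points. On position along the path, the transition state is central in both members. One more convention, and I can look at the bonds: by bond order is meant the Wiberg bond order in the IAO basis, at B3LYP-D3(BJ)/def2-SVP.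

The group's influence has to reach C9, and both breaking bonds start there. I take the pair in the trifluoromethoxy member: C9-N4 at the transition state of the trifluoromethoxy member, 2.06 Å, is longer than C9-N7, 1.76 Å. Now I go to the isobutyl member and ask the same thing of the pair: C9-N7 at the transition state of the isobutyl member, 1.76 Å, is shorter than C9-N4, 2.07 Å.

I lay the two saddle points side by side, bond by bond. The two members are about the same in the C9-N4 distance, the C9-N7 distance, the mean share of their change in bond order that the two breaking bonds have made and the synchronicity, all at the transition state.

I move on to the far end of the step. C9 ends up with only the chlorine and the chain, and the nitrogen molecule has gone. I compare the separated products of each member with their reactants: the reaction energy in electronic energy between the separate, relaxed molecules of the two sides at ωB97M-V/def2-TZVP//B3LYP-D3(BJ)/def2-SVP in the gas phase for the isobutyl member, 9.8 kcal/mol, is higher than that for the trifluoromethoxy member, 5.5 kcal/mol.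

One question remains. How far does the effect on the barrier hang on the level? I put the geometry's own level next to the earlier figures: the barrier in electronic energy above the reactant at its lowest located minimum at B3LYP-D3(BJ)/def2-SVP in the gas phase for the trifluoromethoxy member, 31.8 kcal/mol, is lower than that for the isobutyl member, 35.8 kcal/mol.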